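`N#Cc1ccc([C@@H:7]2[CH:5]=[CH:1][CH2:9][C:3](=O)[O:6]2)cc1>>N#Cc1ccc(/[CH:7]=[CH:5]/[CH:1]=[CH2:9])cc1.O=[C:3]=[O:6]`

`O=[C:3]1[CH2:9][CH:1]=[CH:5][C@@H:7](c2c(F)c(F)c(F)c(F)c2F)[O:6]1>>O=[C:3]=[O:6].Fc1c(F)c(F)c(/[CH:7]=[CH:5]/[CH:1]=[CH2:9])c(F)c1F`

Read from left to right, both reactions drawn here are of one class: each is a retro-hetero-Diels-Alder loss of carbon dioxide from a 3,6-dihydro-2-pyranone to a diene.

The 4-cyanophenyl member and the pentafluorophenyl member differ in one group, the aromatic ring on C7. In the 4-cyanophenyl member, that ring carries a cyano group on the carbon opposite the one bonded to C7, and hydrogen on its other four free positions. In the pentafluorophenyl member, all five free positions carry fluorine. The rest of the two drawings is the same.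

Each reactant has a six-membered ring of five carbons and one oxygen. Going round it, C3 is the carbonyl carbon and is bonded to the ring oxygen O6. O6 is bonded to C7, which holds the aromatic group and one hydrogen. C7 is bonded to C5, C5 and C1 share the ring double bond, C1 is bonded to the methylene carbon C9, and C9 closes the ring back to C3.

In both members, two bonds break: C9-C3 and C7-O6. C9-C1, C5-C7 and O6-C3 each rise to a double bond, and C1-C5 drops to a single bond. The changed group sits directly on C7, an atom that loses a bond.

The products are carbon dioxide, built from C3, O6 and the carbonyl oxygen, and a diene with the chain C7, C5, C1, C9. The aromatic group stands at the C7 end and a methylene end at C9, and the double bond between C7 and C5 is drawn trans.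

The energies at both levels rest on the geometries optimised at B3LYP-D3(BJ)/def2-SVP; two barriers that lie 1.0 kcal/mol or less apart count as too close to call; the numbers compared are electronic energies in the gas phase; a barrier means, for both members, the height above the reactant at its lowest located minimum.

At B3LYP/def2-SVP the barrier is 32.3 kcal/mol for the 4-cyanophenyl member and 33.2 kcal/mol for the pentafluorophenyl member; with 0.9 kcal/mol between the two, the barriers are too close to call.

For the 4-cyanophenyl member the barrier at B3LYP-D3(BJ)/def2-SVP is 32.2 kcal/mol, for the pentafluorophenyl member it is 33.4 kcal/mol: the 4-cyanophenyl member has the lower barrier, by 1.2 kcal/mol.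

Going from B3LYP/def2-SVP to B3LYP-D3(BJ)/def2-SVP, the barrier of the 4-cyanophenyl member moves by -0.1 kcal/mol, that of the pentafluorophenyl member by +0.2 kcal/mol; taken as the pentafluorophenyl member's barrier less the 4-cyanophenyl member's, the gap is +0.9 kcal/mol at B3LYP/def2-SVP and +1.2 kcal/mol at B3LYP-D3(BJ)/def2-SVP, a move of 0.3 kcal/mol.

Across 387 counted pairs of 306 reactions in this class, the median size of a barrier's move is 0.9 kcal/mol, that of a gap's move 0.4 kcal/mol; 1.0 kcal/mol or less is the move of eight gaps in ten; of the 253 pairs whose gap is called at B3LYP/def2-SVP, the order at B3LYP-D3(BJ)/def2-SVP is the same in 236, the reverse in none and too close to call in 17; this pair is among those counted.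

For a further pair of this class, carry the gap over from B3LYP/def2-SVP to B3LYP-D3(BJ)/def2-SVP unchanged and allow 1.0 kcal/mol, which covers eight cases of ten; a barrier by itself moves by 0.9 kcal/mol in the median, at least twice as far as a gap (0.4 kcal/mol); the 1.0 kcal/mol comes from the spread of the gaps' moves and says nothing of the error of either level.

The gap of this pair moves by 0.3 kcal/mol, which lies within the 1.0 kcal/mol that covers eight cases of ten; and an order that cannot be called at B3LYP/def2-SVP is called at B3LYP-D3(BJ)/def2-SVP: the lower barrier is the 4-cyanophenyl member's.

How often such an estimate holds was counted on some computed cases of the class; for further cases it may hold less often.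

With the geometries unchanged, a better level, ωB97M-V/def2-TZVP, gives barriers of 39.5 kcal/mol for the 4-cyanophenyl member and 40.4 kcal/mol for the pentafluorophenyl member.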